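In `N#Cc1cccc([CH2:4][OH:9])c1.C1C[C:5](=[O:6])C1>>N#Cc1cccc([CH:4]=[O:9])c1.C1C[CH:5]([OH:6])C1`, C4 on the left side carries a benzene ring, O9 and H4, and O9 carries H9; the same benzene ring also bears a cyano group. C5 stands in the other molecule, joined to O6 by a double bond and to two ring carbons. That molecule, `[O:6]=[C:5]1CCC1`, is a four-membered ring with one carbonyl group. Reading across the arrow, H4 passes from one molecule to the other, from C4 to C5, and H9 passes from O9 to O6. H4-C4 breaks and O9-H9 breaks, while H4-C5 forms and H9-O6 forms. C4-O9 rises to a double bond, and C5-O6 drops to a single bond.

The step drawn here, read from left to right, is an uncatalysed transfer of two hydrogens from an alcohol to a carbonyl group.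

The saddle point and the minima on both sides were optimised at B3LYP-D3(BJ)/def2-SVP, and every other level here is a single point on those geometries. How high is the barrier at the level of the optimisation? How large is the difference from level to level for this one saddle point? What follows is electronic energy at B3LYP-D3(BJ)/def2-SVP in the gas phase, with each barrier counted from the separated molecules, wherever nothing else is named.

For this step, the level of the optimisation delivers a barrier that comes to 19.5 kcal/mol in electronic energy above the separated molecules at B3LYP-D3(BJ)/def2-SVP in the gas phase. The first single point yields a barrier that comes to 25.9 kcal/mol in electronic energy above the separated molecules at B3LYP/def2-SVP//B3LYP-D3(BJ)/def2-SVP in the gas phase. The second single point brings a barrier that comes to 17.5 kcal/mol in electronic energy above the separated molecules at PBE0-D3(BJ)/def2-SVP//B3LYP-D3(BJ)/def2-SVP in the gas phase. The third single point gives a barrier that comes to 21.1 kcal/mol in electronic energy above the separated molecules at PBE0-D3(BJ)/def2-TZVP//B3LYP-D3(BJ)/def2-SVP in the gas phase.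

What energy separates the two sides of the arrow? The level of the optimisation assigns them a reaction energy that comes to 2.0 kcal/mol in electronic energy between the separate, relaxed molecules of the two sides at B3LYP-D3(BJ)/def2-SVP in the gas phase. The first single point yields a reaction energy that comes to 2.1 kcal/mol in electronic energy between the separate, relaxed molecules of the two sides at B3LYP/def2-SVP//B3LYP-D3(BJ)/def2-SVP in the gas phase. The second brings a reaction energy that comes to 2.5 kcal/mol in electronic energy between the separate, relaxed molecules of the two sides at PBE0-D3(BJ)/def2-SVP//B3LYP-D3(BJ)/def2-SVP in the gas phase. The third gives a reaction energy that comes to 2.7 kcal/mol in electronic energy between the separate, relaxed molecules of the two sides at PBE0-D3(BJ)/def2-TZVP//B3LYP-D3(BJ)/def2-SVP in the gas phase.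

How large is each shift of the barrier against the level of the optimisation? For the first single point, at B3LYP-D3(BJ)/def2-SVP, in electronic energy, the D3(BJ) dispersion term lowers the barrier, counted from the separated molecules, by 6.4 kcal/mol. For the second single point, in electronic energy in the gas phase, the change from B3LYP-D3(BJ)/def2-SVP to PBE0-D3(BJ)/def2-SVP//B3LYP-D3(BJ)/def2-SVP lowers the barrier, counted from the separated molecules, by 2.0 kcal/mol. For the third single point, in electronic energy in the gas phase, the change from B3LYP-D3(BJ)/def2-SVP to PBE0-D3(BJ)/def2-TZVP//B3LYP-D3(BJ)/def2-SVP raises the barrier, counted from the separated molecules, by 1.6 kcal/mol. Outside that comparison, ωB97M-V/def2-TZVP, which benchmarks usually find more accurate, gives this step a barrier of 28.6 kcal/mol on the same geometries.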